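In `CC(C)/[N:7]=[C:2](\C)[N-:3][N+:1]#[C:5]C1CCC1>>CC(C)[n:7]1[c:2](C)[n:3][n:1][c:5]1C1CCC1`, an isopropyl group sits on N7, a methyl group on C2 and a cyclobutyl group on C5. The step drawn here, read from left to right, is a ring closure of an N-imidoyl nitrile imine to a 4H-1,2,4-triazole. The reactant is an open chain with two formal charges: N3 bears the negative one and N1 the positive one. Along this chain, N7 is joined to C2 by a double bond, C2 to N3 by a single bond, N3 to N1 by a single bond, and N1 to C5 by a triple bond. The bond C5-N7 forms and joins the two ends of the chain, so a five-membered ring closes. As drawn, C2-N7 drops to a single bond, N3-C2 rises to a double bond, and C5-N1 drops to a double bond. The new ring bears no formal charge: N7 now has three single bonds, to C2, C5 and the isopropyl group, and C5 has its new bond to N7 beside the double bond to N1. Both barriers start from the reactant at its lowest located minimum; B3LYP-D3(BJ)/def2-SVP, gas phase, is the level of geometries, harmonic frequencies and energies alike; in this class one molecule passes through the saddle point. Zero-point energy is what a molecule's vibrations keep at absolute zero; a barrier takes in its change from starting point to saddle point. -0.4 kcal/mol: that is the correction of this step, whose barrier is 3.0 kcal/mol in electronic energy and 2.6 kcal/mol with zero-point energy. With 65 of the class's steps counted the median correction is -0.5 kcal/mol; four in five range from -0.6 kcal/mol to -0.4 kcal/mol; the step told here lies at the upper end of that range. An estimate for a further step of the class: its electronic barrier with 0.5 kcal/mol taken off, give or take 0.1 kcal/mol; at least four counted steps in five bear that out. Tried on this step: 3.0 kcal/mol with 0.5 kcal/mol taken off comes to 2.5 kcal/mol; the calculation gives 2.6 kcal/mol: 0.1 kcal/mol off, inside the margin.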